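The cyclopentyl member: `O=[C:5]1[CH2:4][CH:7]=[CH:9][C@H:1](C2CCCC2)[O:2]1>>O=[C:5]=[O:2].C1CCC(/[CH:1]=[CH:9]\[CH:7]=[CH2:4])C1`. The trifluoromethyl member: `O=[C:5]1[CH2:4][CH:7]=[CH:9][C@@H:1](C(F)(F)F)[O:2]1>>O=[C:5]=[O:2].FC(F)(F)/[CH:1]=[CH:9]\[CH:7]=[CH2:4]`.

The two reactions shown share their class: either one, taken from left to right as drawn, is a retro-hetero-Diels-Alder loss of carbon dioxide from a 3,6-dihydro-2-pyranone to a diene.

The single change between the two structures is the group on C1: a cyclopentyl group in the cyclopentyl member, a trifluoromethyl group in the trifluoromethyl member. The left-hand side of each reaction is one molecule with a six-membered ring. That ring runs through C5, C4, C7, C9, C1 and O2, with a carbonyl oxygen on C5 outside the ring. The right-hand side is two molecules: carbon dioxide, made up of C5, O2 and the carbonyl oxygen, and an open-chain diene running C4, C7, C9, C1. In both reactions C4-C5 breaks and C1-O2 breaks, and the ring is gone. C4-C7 rises to a double bond, C9-C1 rises to a double bond, and O2-C5 rises to a double bond, while C7-C9 drops to a single bond. C1 is one of the atoms whose bonds change, and the varied group sits directly on it on each side. On the left, that atom is the ring carbon bonded to O2. On the right, it is one terminus of the diene, with the methylene carbon C4 at the other terminus.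

Two reaction energies within 1.0 kcal/mol of each other are too close to call; otherwise the more negative one is named as the lower; the same structures, optimised at B3LYP-D3(BJ)/def2-SVP, are used for both kinds of energy, and the harmonic frequencies come from that level; one definition serves both members: right-hand side less left-hand side, taken between the separate, relaxed molecules of the two sides; only the kind of energy changes; level and medium stay B3LYP-D3(BJ)/def2-SVP and the gas phase; in the free energies the temperature is 298.15 K and each molecule is an ideal gas at 1 atm; both reactions split one molecule into two; the entropy gained with the new free motion enters only the free energy, with a minus sign.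

For the reaction energy in electronic energy the calculation returns 4.9 kcal/mol for the cyclopentyl member and 2.9 kcal/mol for the trifluoromethyl member; the two differ by 2.0 kcal/mol, with the trifluoromethyl member the lower.

In free energy, -11.3 kcal/mol is computed as the reaction energy of the cyclopentyl member, -13.6 kcal/mol as that of the trifluoromethyl member; the two differ by 2.3 kcal/mol, with the trifluoromethyl member the lower.

On paper, the trifluoromethyl member's reaction forwards and the cyclopentyl member's backwards add up to an exchange, whose energy is the trifluoromethyl member's reaction energy less the cyclopentyl member's.

Between electronic energy and free energy the shifts in reaction energy are -16.2 kcal/mol for the cyclopentyl member, -16.5 kcal/mol for the trifluoromethyl member: the difference goes from -2.0 kcal/mol to -2.3 kcal/mol, a change of 0.3 kcal/mol.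

For this class the count runs over 300 pairs, which draw on 247 reactions: the median sizes are 14.4 kcal/mol for the shift of a reaction energy and 0.5 kcal/mol for the change of a difference; in eight pairs out of ten the change stays at 1.2 kcal/mol or less; 215 pairs can be ranked in electronic energy, and in free energy the ranking is unchanged in 176, reversed in 1 and lost, as too close, in 38; this pair was itself counted.

For a pair of the class that was not counted, carry the difference in electronic energy over unchanged; eight times out of ten the difference in free energy lies within 1.2 kcal/mol of that; in 176 of the 215 ranked pairs the lower member stays the same; single reaction energies are shifted at least twice as much, 14.4 kcal/mol against 0.5 kcal/mol in the median; the 1.2 kcal/mol reflects how the differences scatter, not how accurate the harmonic treatment is.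

In this pair the difference changes by 0.3 kcal/mol, within the rule's 1.2 kcal/mol; the ranking is the same both times: the trifluoromethyl member lies lower in electronic energy and in free energy.

How often such an estimate holds was counted on some computed cases of the class; for further cases it may hold less often.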